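I start where the forecaster started, with the structures alone. The reactant is `[H]/N=[CH:9]/[CH:1](C)[CH2:8][CH:3]=O`. The products are `C[CH:1]=[CH2:8]` and `[H]/N=[CH:9]/[CH:3]=O`. I read the chain as drawn. C9 is bonded to C1, C1 to C8, C8 to C3. C9 carries the imine nitrogen. C3 carries the aldehyde oxygen. C1 carries a methyl group. No hydrogen moves.

The forecaster thought of a chain that is cut at two places and stitched at one. The forecaster judged the step to be a metathesis of sigma bonds in a cycle of the four carbons. It thought that such a step would be orbitally unfavourable and should cost above what a retro-ene step costs. The two carbons with heteroatom double bonds could lend the new bond some polar character, the forecaster thought. It reasoned that neither end could become a stabilised ion. The forecaster concluded that the transition state would be covalent and cyclic, and its figure for the barrier would follow from that.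

Next, the position of the saddle. The forecaster mistakenly reasoned that all bonds made and broken are carbon-carbon sigma bonds of like strength, leaving out the weaker pi bond made between C1 and C8. It assumed a reaction energy close to zero or mildly positive. The transition state should then be central, it concluded.

Then the two breaking bonds. The forecaster argued that C1 is the more substituted carbon and should let go of its bond more readily. It expected C1-C9 to be the longer of the two at the saddle. It pictured C8-C3 as waiting a little while the aldehyde carbon captures C9.

Now I go through the calculation, one item at a time. I commit to the bookkeeping before anything else. C3-C9 forms. C1-C9 breaks. C8-C3 breaks. C1-C8 rises to a double bond. The reacting atoms form a ring of four at the transition state.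

I take geometry before energy. The C1-C9 bond starts from a C1-C9 distance of 1.51 Å at the reactant end of the path. At the saddle the optimised structure has a C1-C9 distance of 2.21 Å at the transition state. On this length, the forecast of 2.15 Å for C1-C9 was 0.06 Å too short, which counts as a hit.

I move to the other breaking bond. It starts from a C8-C3 distance of 1.51 Å at the reactant end of the path. The saddle point shows a C8-C3 distance of 1.63 Å at the transition state. The forecast of 2.05 Å for C8-C3 was 0.42 Å too long.

The new bond comes next. The calculation finds a C3-C9 distance of 1.78 Å, on the way to a C3-C9 distance of 1.50 Å at the product end of the path.

How is the motion over the top shared out? The saddle has a single imaginary frequency of 786i cm-1. In that mode C3-C9 makes up 51% of the stretching of the three forming and breaking bonds in the imaginary mode.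

Now, how far has each bond come? A convention is needed here: the charges are IAO charges and the bond orders are of Wiberg's kind, in the IAO basis, at B3LYP-D3(BJ)/def2-SVP. With that fixed, C1-C9 has made 75% of its change in bond order at the transition state, and C3-C9 has made 62% of its change in bond order. For the remaining bond, C8-C3 has made 24% of its change in bond order. As for the sequence, along the path C8-C3 lags behind C1-C9. I also note that on average the three forming and breaking bonds stand at 54% of their change in bond order at the transition state. Where the saddle lies on the path is the question now: the blind forecast that the transition state would be central holds: the saddle point is central.

The energy is left. One more convention: energies are given in electronic energy at ωB97M-V/def2-TZVP//B3LYP-D3(BJ)/def2-SVP in the gas phase, unless something else is named, and a barrier is counted from the minimum at the reactant end of the path. The two ends of the path are separated by a 25.5 kcal/mol reaction energy in electronic energy between the minima at the two ends of the path at ωB97M-V/def2-TZVP//B3LYP-D3(BJ)/def2-SVP in the gas phase. At this level the step is more uphill than the forecaster assumed. How high is the top? The barrier in electronic energy above the minimum at the reactant end of the path in the gas phase, always with the saddle point and the minima on both sides as optimised at B3LYP-D3(BJ)/def2-SVP, comes to 81.2 kcal/mol at B3LYP-D3(BJ)/def2-SVP, 82.0 kcal/mol at M06-2X/def2-TZVP and 83.0 kcal/mol at ωB97M-V/def2-TZVP. As to that height, the blind forecast of 58.0 kcal/mol for the barrier in electronic energy above the minimum at the reactant end of the path at ωB97M-V/def2-TZVP//B3LYP-D3(BJ)/def2-SVP in the gas phase was 25.0 kcal/mol too low.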